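The bonds to make and break, read off the labels of `COC(OC)c1cc[c:3](-[c:1]2[n:2][o:6][c:8](=O)[o:7]2)cn1>>COC(OC)c1cc[c:3]([N:2]=[C:1]=[O:7])cn1.O=[C:8]=[O:6]`: N2-C3 has to form, while C3-C1, N2-O6 and C8-O7 have to break. As drawn, from left to right, this step is a loss of carbon dioxide from a dioxazolone to an isocyanate (the Lossen type).

The reactant `COC(OC)c1cc[c:3](-[c:1]2[n:2][o:6][c:8](=O)[o:7]2)cn1` is a pyridine ring with two substituents, para to each other. The ring carbon next to the ring nitrogen bears a dimethoxymethyl group. C3, on the opposite side of the ring from that carbon, bears the dioxazolone through C3-C1.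

The dioxazolone is a five-membered ring: C1, N2, O6, C8, O7 in that order, with O7 closing back onto C1. C1 stands between N2 and O7 and carries C3. N2 has just two neighbours, C1 and O6, and bears no hydrogen. O6 and O7 are both attached to C8, which also carries a carbonyl oxygen outside the ring. That oxygen has no label, and it keeps its double bond to C8.

Breaking N2-O6 and C8-O7 opens the ring in two places. C8 leaves with O6 and its carbonyl oxygen as carbon dioxide, `O=[C:8]=[O:6]`, and O6-C8 rises to a double bond. C1, N2 and O7 stay on as a chain of three atoms. C3 leaves C1 and ends up on N2, and C1-O7 rises to a double bond.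

New in the isocyanate `COC(OC)c1cc[c:3]([N:2]=[C:1]=[O:7])cn1`: C3 now bears N2, and C1 has N2 and O7 as its only neighbours. The dimethoxymethyl group is untouched as drawn.

The geometries come from B3LYP-D3(BJ)/def2-SVP; the barriers, electronic energies in the gas phase, count from the reactant at its lowest located minimum. -0.9 kcal/mol: by so much this step's barrier moves from B3LYP/def2-SVP, 42.7 kcal/mol, to B3LYP-D3(BJ)/def2-SVP, 41.8 kcal/mol. For that change the class's median is -0.3 kcal/mol over 213 steps computed alike; eight of ten lie between -0.6 kcal/mol and -0.2 kcal/mol; this step lies under the lower end of that span. Between B3LYP/def2-SVP and B3LYP-D3(BJ)/def2-SVP the class's median move is small, -0.3 kcal/mol: on a next step of this class computed alike it is the allowance that counts: 0.3 kcal/mol around the barrier at B3LYP/def2-SVP with the median added, as in eight of ten or more of these steps. For this step the sum is 42.4 kcal/mol and the barrier at B3LYP-D3(BJ)/def2-SVP 41.8 kcal/mol: 0.6 kcal/mol apart, outside the allowance; with nothing added the two barriers lie 0.9 kcal/mol apart; this step is one of the 213 steps counted.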